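`C[B:9](C)[O:8][CH:6]=[CH2:1].FC[CH:2]=[O:7]`

Two methyl groups sit on boron B9 and a fluoromethyl group sits on the aldehyde carbon C2 in the step drawn as `C[B:9](C)[O:8][CH:6]=[CH2:1].FC[CH:2]=[O:7]>>C[B:9](C)[O:7][C@@H:2](CF)[CH2:1][CH:6]=[O:8]`. The step drawn here, read from left to right, is an aldol addition of a boron enolate to an aldehyde over a ring of six in which boron passes from the enolate's oxygen to the aldehyde's. On the left stand two molecules. The boron enolate `[CH2:1]=[CH:6][O:8][B:9](C)C` has B9 on O8 and O8 on C6, one carbon of the double bond C1-C6, with C1 as its methylene end. The aldehyde `[O:7]=[CH:2]CF` has its double bond between C2 and O7. On the right stands one molecule, `C[B:9](C)[O:7][C@@H:2](CF)[CH2:1][CH:6]=[O:8]`, an open chain that runs from B9 through O7, C2 and C1 to C6 and ends in the aldehyde group made up of C6 and O8. Two bonds are new on the product side: C1-C2, between the methylene end of the enolate and the aldehyde carbon, and B9-O7, between boron and the oxygen of the starting aldehyde. One bond is gone: O8-B9, which tied boron to the oxygen of the enolate. C1-C6 drops to a single bond, and O7-C2 drops to a single bond as well. C6-O8 rises to a double bond. In the product C2 carries four different groups, and the drawing fixes its configuration. The level is B3LYP-D3(BJ)/def2-SVP in the gas phase, for geometries and harmonic frequencies too; the class is one in which two molecules become one; both reaction energies are taken between the separate, relaxed molecules of the two sides, the reactant side's energy being taken off the product side's; free energies are for ideal gases at 298.15 K, each species at 1 atm; the entropy term of a correction is minus that temperature times the change of entropy, so a loss of entropy gives it a plus sign. This step's reaction energy is -32.3 kcal/mol in electronic energy and -15.5 kcal/mol in free energy: a correction of +16.8 kcal/mol. Two molecules end as one, so free motion has turned into vibration: the entropy term alone comes to +13.8 kcal/mol; the remaining +3.0 kcal/mol of the correction comes from zero-point energy and thermal enthalpy. Leaving the class aside and counting all 30,148 computed steps in which two molecules become one, none larger than 28 non-hydrogen atoms, the median of the corrections is +18.1 kcal/mol and four in five fall between +16.0 kcal/mol and +19.8 kcal/mol; without a class to go by, the rule by the count of molecules gives the estimate: the electronic reaction energy plus 18.1 kcal/mol, with a margin of 2.1 kcal/mol. The margin is too narrow for some kinds of joining, though, whose correction is only about 15 kcal/mol. Among 70 counted steps of this class the median correction is +16.3 kcal/mol; +15.0 kcal/mol to +16.9 kcal/mol holds four in five; the step told here stands inside that range. The class's own rule puts the reaction energy in free energy of a further step of the class at its electronic reaction energy plus 16.3 kcal/mol, margin 1.3 kcal/mol, and at least four in five of the counted corrections lie that near the median; neither margin says how accurate a reaction energy is at this level: each measures the spread of the correction. Here the rule by the count of molecules yields -14.2 kcal/mol and the calculation -15.5 kcal/mol: a gap of 1.3 kcal/mol, inside that rule's margin of 2.1 kcal/mol. The class's rule on this step: -32.3 kcal/mol plus 16.3 kcal/mol gives -16.0 kcal/mol, which lies 0.5 kcal/mol from the computed -15.5 kcal/mol, inside the class's margin of 1.3 kcal/mol; on this step the class's rule is the closer of the two.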